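For the step `FC(F)(F)[C:1]([CH:7]=[CH2:3])=[CH2:2].C[C:8](C=O)=[CH2:5]>>C[C@@:8]1(C=O)[CH2:3][CH:7]=[C:1](C(F)(F)F)[CH2:2][CH2:5]1`, how high is the barrier at each of six levels of theory, and how far does each value lie from the one at the level of the geometry?

The ring of atoms in which the bonds change runs C1, C2, C5, C8, C3, C7 and back to C1, and at the saddle point these reacting atoms form a ring of six atoms. Across this ring, C2-C5 forms and C3-C8 forms. Each of C1-C2, C3-C7 and C8-C5 drops to a single bond, while C7-C1 rises to a double bond. The trifluoromethyl group stays on C1, and C8 keeps its methyl and formyl groups. As drawn, from left to right, this step is a Diels-Alder reaction. The transition state is exo, with the formyl group s-cis to the reacting C8-C5 double bond.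

The saddle point and the minima on both sides were optimised at B3LYP-D3(BJ)/def2-SVP, and every other level is a single point on those geometries. Two questions are open. What barrier and what reaction energy belong to the level of the geometry? And what do the other five levels give on the same structures?

Unless the sentence names something else, read every energy as electronic energy at B3LYP-D3(BJ)/def2-SVP in the gas phase and every barrier as measured from the separated molecules. The calculation assigns the step a 10.0 kcal/mol barrier above the separated molecules, in electronic energy at B3LYP-D3(BJ)/def2-SVP in the gas phase. For the whole step it finds a -45.3 kcal/mol reaction energy between the separate, relaxed molecules of the two sides, in electronic energy at B3LYP-D3(BJ)/def2-SVP in the gas phase.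

What comes out when the basis set alone is exchanged? The step then has a 9.3 kcal/mol barrier above the separated molecules, in electronic energy at B3LYP-D3(BJ)/6-31G(d)//B3LYP-D3(BJ)/def2-SVP in the gas phase. Its two sides are linked by a -44.6 kcal/mol reaction energy between the separate, relaxed molecules of the two sides, in electronic energy at B3LYP-D3(BJ)/6-31G(d)//B3LYP-D3(BJ)/def2-SVP in the gas phase. Going from B3LYP-D3(BJ)/def2-SVP to B3LYP-D3(BJ)/6-31G(d)//B3LYP-D3(BJ)/def2-SVP, in electronic energy in the gas phase, moves the barrier, counted from the separated molecules, by 0.7 kcal/mol: the two values count as about the same.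

The next level, B3LYP/def2-SVP, keeps the basis set of the geometry. What does it give? Here the step has a 19.7 kcal/mol barrier above the separated molecules, in electronic energy at B3LYP/def2-SVP//B3LYP-D3(BJ)/def2-SVP in the gas phase. Its two sides are linked by a -36.9 kcal/mol reaction energy between the separate, relaxed molecules of the two sides, in electronic energy at B3LYP/def2-SVP//B3LYP-D3(BJ)/def2-SVP in the gas phase. Going from B3LYP-D3(BJ)/def2-SVP to B3LYP/def2-SVP//B3LYP-D3(BJ)/def2-SVP, in electronic energy in the gas phase, raises the barrier, counted from the separated molecules, by 9.7 kcal/mol.

That basis set also belongs to ωB97X-D/def2-SVP. What stands there? The computed step has a 13.9 kcal/mol barrier above the separated molecules, in electronic energy at ωB97X-D/def2-SVP//B3LYP-D3(BJ)/def2-SVP in the gas phase. The two sides are linked by a -53.5 kcal/mol reaction energy between the separate, relaxed molecules of the two sides, in electronic energy at ωB97X-D/def2-SVP//B3LYP-D3(BJ)/def2-SVP in the gas phase. Going from B3LYP-D3(BJ)/def2-SVP to ωB97X-D/def2-SVP//B3LYP-D3(BJ)/def2-SVP, in electronic energy in the gas phase, raises the barrier, counted from the separated molecules, by 3.9 kcal/mol.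

Two levels remain, which share a functional and differ in basis set. What does each give? The calculation arrives at a 13.3 kcal/mol barrier above the separated molecules, in electronic energy at M06-2X/6-31G(d)//B3LYP-D3(BJ)/def2-SVP in the gas phase. Beside it stands a -50.6 kcal/mol reaction energy between the separate, relaxed molecules of the two sides, in electronic energy at M06-2X/6-31G(d)//B3LYP-D3(BJ)/def2-SVP in the gas phase. Going from B3LYP-D3(BJ)/def2-SVP to M06-2X/6-31G(d)//B3LYP-D3(BJ)/def2-SVP, in electronic energy in the gas phase, raises the barrier, counted from the separated molecules, by 3.3 kcal/mol. With the second basis set the step has a 15.5 kcal/mol barrier above the separated molecules, in electronic energy at M06-2X/6-311+G(d,p)//B3LYP-D3(BJ)/def2-SVP in the gas phase. Beside that stands a -46.8 kcal/mol reaction energy between the separate, relaxed molecules of the two sides, in electronic energy at M06-2X/6-311+G(d,p)//B3LYP-D3(BJ)/def2-SVP in the gas phase. Going from B3LYP-D3(BJ)/def2-SVP to M06-2X/6-311+G(d,p)//B3LYP-D3(BJ)/def2-SVP, in electronic energy in the gas phase, raises the barrier, counted from the separated molecules, by 5.5 kcal/mol.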